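`COc1cccc([C+]([CH:5]=[CH2:2])[CH:8]=[CH2:6])c1>>COc1cccc(C2=[CH:8][CH2:6][CH2:2][CH+:5]2)c1`

`c1cc([C+]([CH:5]=[CH2:2])[CH:8]=[CH2:6])co1>>c1cc(C2=[CH:8][CH2:6][CH2:2][CH+:5]2)co1`

As drawn, from left to right, either reaction is a 4 pi electrocyclic ring closure of a pentadienyl cation.

One thing changes between the two structures: the ring on the cationic carbon. The 3-methoxyphenyl member carries a benzene ring with a methoxy group meta to the point of attachment; the 3-furyl member carries a furan ring attached through a ring carbon that is not bonded to the ring oxygen. The rest of the two drawings is identical. In each reactant the formal positive charge stands on an unlabelled central carbon, bonded to that ring and to two vinyl arms: in one arm C5 is double-bonded to C2, in the other C8 is double-bonded to C6. C5 and C8 are the inner carbons, C2 and C6 the methylene ends. In both reactions the two ends join: the new bond C2-C6 forms, so a ring closes. C2-C5 drops to a single bond, and so does C8-C6. Nothing breaks as drawn. The changed ring stays on the central carbon, which is now double-bonded to C8. That places the group further off from the new bond, with C5 and C8 lying between it and the joining atoms. Each product is a five-membered ring cation made of the central carbon, C8, C6, C2 and C5, with the formal charge now on C5.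

For either member a barrier is the height above the reactant at its lowest located minimum; gaps of 1.0 kcal/mol or less are left uncalled; the geometries come from B3LYP-D3(BJ)/def2-SVP for both kinds of energy, the harmonic frequencies from the same level; the level B3LYP-D3(BJ)/def2-SVP and the gas phase apply to every barrier here; zero-point-corrected means that the zero-point energy of the harmonic vibrations is added to the electronic energy. In electronic energy one finds a barrier of 14.0 kcal/mol for the 3-methoxyphenyl member and of 16.1 kcal/mol for the 3-furyl member; between the two lies a gap of 2.1 kcal/mol, the 3-methoxyphenyl member being the lower. In the zero-point-corrected energy the calculation gives 13.3 kcal/mol for the 3-methoxyphenyl member and 15.4 kcal/mol for the 3-furyl member: the 3-methoxyphenyl member has the lower barrier, by 2.1 kcal/mol. The 3-methoxyphenyl member's barrier moves by -0.7 kcal/mol from electronic energy to the zero-point-corrected energy, the 3-furyl member's by -0.7 kcal/mol: taken as the 3-furyl member's barrier less the 3-methoxyphenyl member's, the gap is +2.1 kcal/mol before the change and after, the same to the tenth. For the 48 pairs counted in this class, which 35 reactions make up, by size, the median move is 0.6 kcal/mol for a barrier and 0.1 kcal/mol for a gap, and eight gaps of ten move by 0.2 kcal/mol or less; where the gap is called in electronic energy, in 43 pairs, the order holds in the zero-point-corrected energy in 43, turns in none and is too close to call in none; this pair is among those counted. With a further pair of the class in view, the gap in the zero-point-corrected energy is usually found within 0.2 kcal/mol of the gap in electronic energy; a barrier by itself moves by 0.6 kcal/mol in the median, at least twice as far as a gap (0.1 kcal/mol); the 0.2 kcal/mol comes from the spread of the gaps' moves and says nothing of the error of the harmonic treatment. With 0.0 kcal/mol, the move of this pair's gap lies within the allowance of 0.2 kcal/mol; the 3-methoxyphenyl member has the lower barrier in electronic energy and in the zero-point-corrected energy alike: the order holds.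

How often such an estimate holds was counted on some computed cases of the class; for further cases it may hold less often.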